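Here is my reaction, `CC(C)[C:5]1([C:4](=O)[N:8]=[N+:7]=[N-:2])CC1>>CC(C)[C:5]1([N:8]=[C:4]=O)CC1.[N:7]#[N:2]`: which bonds change, and how high is the barrier?

Start with what sits around the reacting atoms. C5 is a ring carbon of a cyclopropane, and two methylene carbons are its neighbours in that three-membered ring. It also carries an isopropyl group, and its fourth bond goes to the carbonyl carbon C4, so C5 bears no hydrogen. C4 holds the carbonyl oxygen on one side and the azide chain on the other. That chain runs N8, N7, N2, with N8 joined to C4, a formal plus charge on N7 and a formal minus charge on N2.

Now look across the arrow. On the product side C5 is bonded to N8, and C4 stands beyond N8 as the carbon of an isocyanate group, still carrying its oxygen. N7 and N2 appear as a separate molecule of dinitrogen.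

Go through the bonds one at a time. C5 is bonded to C4 on the left and to N8 on the right, so C5-C4 breaks and C5-N8 forms. N8-N7 breaks as well, and that is the bond that lets the two outer nitrogens leave. C4-N8 is drawn single on the left and double on the right, so it rises to a double bond. N7-N2 is drawn double on the left and rises to a triple bond in dinitrogen. The three-membered ring and the isopropyl group are drawn the same on both sides, and they travel as one unit from carbon to nitrogen. All of this belongs to a single step, with one saddle point between the two ends.

What remains is the height of that barrier.

Energies are electronic, at B3LYP-D3(BJ)/def2-SVP; the barrier is counted from the minimum at the reactant end of the path; each number in a solvent rests on single points at the gas-phase geometries and is set against the gas phase; 0.5 kcal/mol or less counts as about the same.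

The calculation finds a barrier of 38.7 kcal/mol in the gas phase for this step.

Its two ends are the acyl azide `CC(C)C1(C(=O)N=[N+]=[N-])CC1` on one side and the isocyanate `CC(C)C1(N=C=O)CC1` with dinitrogen `N#N` on the other.

In acetonitrile the conductor-like model lowers the barrier by 2.1 kcal/mol and SMD lowers it by 1.6 kcal/mol.

In toluene the conductor-like model lowers the barrier by 1.2 kcal/mol and SMD lowers it by 0.7 kcal/mol.

Acetonitrile leaves the barrier 0.9 kcal/mol below where toluene leaves it, both in the conductor-like model.

Charges are IAO charges.

The labelled atoms are, as drawn, the ring carbon C5, the carbonyl carbon C4 and the three azide nitrogens N8, N7 and N2, and at them C5-N8 forms, C5-C4 and N8-N7 break, C4-N8 rises to a double bond and N7-N2 rises to a triple bond.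

At the transition state the labelled atoms bear 0.40 e less charge, signs aside, than at the reactant end of the path.

Take 100 steps computed alike whose labelled atoms bear over 0.10 e less charge, signs aside, at the transition state: acetonitrile in the conductor-like model lowers the barrier in 31 of them, leaves it about the same in 35 and raises it in 34; this step is among the 31 with the lower barrier; in SMD acetonitrile lowers this step's barrier. On the same geometries the more reliable ωB97M-V/def2-TZVP gives this step a gas-phase barrier of 30.4 kcal/mol.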